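I start with what the forecaster could see, and what not. It saw the drawn structures, the list of bonds that change, the level and the medium. It saw no number from the calculation.

Let me look at the same drawing. The reactant is `O=[S@@:8]1[CH2:4][CH:3]=[CH:5][CH2:2][O:6]1`, a ring of six atoms as drawn. In that ring sulfur S8 is bonded to the methylene carbon C4 and to the ring oxygen O6. O6 is bonded to the other methylene carbon, C2. Between the two methylene carbons sit C3 and C5, joined by a double bond. S8 also carries an oxygen outside the ring. The products are `O=[S:8]=[O:6]` and `[CH2:4]=[CH:3][CH:5]=[CH2:2]`. I read off what must happen. C4-S8 breaks. C2-O6 breaks. C4-C3 rises to a double bond. C5-C2 rises to a double bond. C3-C5 drops to a single bond. O6-S8 rises to a double bond. With labels the whole thing is `O=[S@@:8]1[CH2:4][CH:3]=[CH:5][CH2:2][O:6]1>>O=[S:8]=[O:6].[CH2:4]=[CH:3][CH:5]=[CH2:2]`.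

Now the forecast, step by step. The forecaster reasoned that the carbon-sulfur bond starts out long and weak, and that sulfur is soft and polarizable. It therefore expected C4-S8 to be strongly stretched at the saddle point. The forecaster thought of the carbon-oxygen bond as short and strong, so it expected a smaller stretch for C2-O6. For the barrier, the forecaster argued from two stable closed-shell products, and it reasoned that breaking a carbon-oxygen bond should still cost something. The forecaster judged the fragmentation to be uphill in energy once entropy is left aside. From that it expected a saddle point on the product side, a late one.

That is the reasoning. I commit to it as it stands and move on to the calculation.

Shape of the path comes up at once. Here the path has a single stage. At the saddle point the reacting atoms form a ring of six atoms, and the arrangement is endo.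

I take the carbon-sulfur bond next. The optimised structures have C4-S8 at 1.85 Å at the reactant end of the path. The saddle point shows C4-S8 at 2.30 Å at the transition state. The forecast of 2.45 Å for C4-S8 came out 0.15 Å too long, which counts as a hit.

Then the carbon-oxygen bond. It starts as C2-O6 at 1.43 Å at the reactant end of the path. The saddle point has C2-O6 at 1.95 Å at the transition state. On this length, the forecast of 2.05 Å for C2-O6 came out 0.10 Å too long, which counts as a hit. But the guess of a smaller stretch for C2-O6 does not hold: that bond has lengthened a little more than C4-S8.

Lengths of different bonds are awkward to set side by side. I need another measure. A word on terms: by bond order is meant the Wiberg bond order in the IAO basis, by charge the IAO charge, at B3LYP-D3(BJ)/def2-SVP. In the calculation the bond order of C4-S8 at the transition state, 0.40, and that of C2-O6, 0.42, are about the same. The carbon chain shows C4-C3 with a bond order of 1.39 at the transition state, C5-C2 with a bond order of 1.41 and C3-C5 with a bond order of 1.45. The sulfur-oxygen link in the ring appears as O6-S8 with a bond order of 1.10. The computed structure also carries a synchronicity of 0.99 at the transition state.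

Do charges move? I check the two atoms of the leaving fragment that sit in the ring. For oxygen I find O6 with a charge of -0.56 e at the reactant end of the path and O6 with a charge of -0.68 e at the transition state. For sulfur I find S8 with a charge of 1.24 e at the reactant end of the path and S8 with a charge of 1.26 e at the transition state.

Now energy. I fix the convention once: the level is ωB97M-V/def2-TZVP//B3LYP-D3(BJ)/def2-SVP in the gas phase and the energies are given in electronic energy, unless something else is named; a barrier is counted from the reactant at its lowest located minimum. What does the fragmentation cost from end to end? The two sides are linked by a reaction energy in electronic energy between the separate, relaxed molecules of the two sides at ωB97M-V/def2-TZVP//B3LYP-D3(BJ)/def2-SVP in the gas phase that comes to 8.8 kcal/mol. Does the medium matter for the climb? For the polar medium, going from the gas phase to the SMD (solvation model based on density) continuum model of acetonitrile at B3LYP-D3(BJ)/def2-SVP, in electronic energy, moves the barrier, counted from the reactant at its lowest located minimum, by 0.0 kcal/mol, which counts as about the same. How high is the climb itself? The saddle point stands for a 26.0 kcal/mol barrier in electronic energy above the reactant at its lowest located minimum at ωB97M-V/def2-TZVP//B3LYP-D3(BJ)/def2-SVP in the gas phase. The blind forecast of 28.0 kcal/mol for the barrier in electronic energy above the reactant at its lowest located minimum at ωB97M-V/def2-TZVP//B3LYP-D3(BJ)/def2-SVP in the gas phase came out 2.0 kcal/mol too high, which counts as a hit.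

One question is left. Where on the path does the saddle point sit? I ask how far the breaking bonds have come. The bond orders say that C4-S8 has made 56% of its change in bond order at the transition state, and that C2-O6 has made 57% of its change in bond order. As for the position, the blind forecast that the transition state would be late does not hold: the saddle point is central.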